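In `CC(=O)O/[CH:3]=[CH:6]/[CH2:8][SiH2:7]C>>CC(=O)O[C@@H:3]([SiH2:7]C)[CH:6]=[CH2:8]`, what does it take to carry Si7 from C8 to C3?

As drawn, from left to right, this step is a 1,3-silyl shift of an allylsilane.

Start with the drawing. On the left, Si7 bears a methyl group and two hydrogens and sits on the methylene carbon C8. C8 is joined to C6, and C6 is double-bonded to C3, which bears the oxygen of the ester group. On the right, C3 bears that same oxygen, a hydrogen and Si7, and the double bond now lies at the far end of the chain. So Si7-C3 forms and Si7-C8 breaks. C6-C3 drops to a single bond and C8-C6 rises to a double bond.

Four things have to be known: whether anything sits between the two sides, where silicon stands at the saddle point, what the charges do, and what the passage costs.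

Is there a resting point on the way? The path has a single stage, and the saddle point has a single imaginary frequency of 443i cm-1.

How far is silicon from each carbon there? The optimised structure has 2.34 Å for Si7-C3 and 2.34 Å for Si7-C8 at the transition state. For scale, the ends of the path have an Si7-C8 distance of 1.90 Å at the reactant end of the path and an Si7-C3 distance of 1.94 Å at the product end of the path.

Distances alone leave the state of each bond open, and bond orders are the next thing to ask for. Charges are IAO charges and bond orders are Wiberg bond orders in the IAO basis, at B3LYP-D3(BJ)/def2-SVP. The saddle point has Si7-C3 with a bond order of 0.25 at the transition state and Si7-C8 with a bond order of 0.24. How much of each change does that represent? Si7-C3 has covered 28% of the way to its product bond order, and Si7-C8 has covered 75% of the way to its product bond order. Si7-C8 is further along than Si7-C3 at the transition state. What of the carbon chain between them? In the calculation, the saddle point has C8-C6 with a bond order of 1.28 at the transition state and C6-C3 with a bond order of 1.27.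

Where between reactant and product does the structure lie? On average the two forming and breaking bonds stand at 51% of their change in bond order, with a synchronicity of 0.54 at the transition state. The saddle point is central.

What happens to the charges of the moving atom and of the carbon that receives it? The path begins with Si7 with a charge of 0.80 e at the reactant end of the path and reaches Si7 with a charge of 0.91 e at the transition state. For the receiving carbon, it begins with C3 with a charge of 0.02 e at the reactant end of the path and reaches C3 with a charge of -0.10 e at the transition state.

Only now the cost. Barriers are counted from the reactant at its lowest located minimum; unless something else is named they are given in electronic energy, in the gas phase, at ωB97M-V/def2-TZVP//B3LYP-D3(BJ)/def2-SVP. How high is the passage? The calculation arrives at a 55.2 kcal/mol barrier in electronic energy above the reactant at its lowest located minimum at ωB97M-V/def2-TZVP//B3LYP-D3(BJ)/def2-SVP in the gas phase.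

How firmly does that figure stand across methods? The barrier in electronic energy above the reactant at its lowest located minimum in the gas phase, always with the saddle point and the minima on both sides as optimised at B3LYP-D3(BJ)/def2-SVP, comes to 56.2 kcal/mol at B3LYP-D3(BJ)/def2-SVP, 55.0 kcal/mol at M06-2X/6-31G(d), 53.9 kcal/mol at M06-2X/def2-TZVP, 54.1 kcal/mol at PBE0-D3(BJ)/def2-SVP and 55.2 kcal/mol at ωB97M-V/def2-TZVP.

Does a surrounding medium move it? Going from the gas phase to the SMD (solvation model based on density) continuum model of acetonitrile at B3LYP-D3(BJ)/def2-SVP, in electronic energy, moves the barrier, counted from the reactant at its lowest located minimum, by 0.1 kcal/mol, which counts as about the same.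

Where does the step end? The last figure needed is a 5.1 kcal/mol reaction energy in electronic energy between the separate, relaxed molecules of the two sides at ωB97M-V/def2-TZVP//B3LYP-D3(BJ)/def2-SVP in the gas phase.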